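`[CH:2]#[N+:1][NH-:6].C[C:5](C)=[CH:3]OC(F)(F)F`

Five atoms make up the ring in which the bonds change: C2, N1 and N6 of `[CH:2]#[N+:1][NH-:6]`, and C3 and C5 of `C[C:5](C)=[CH:3]OC(F)(F)F`. In `[CH:2]#[N+:1][NH-:6]`, C2 carries one hydrogen and is triple-bonded to N1, which has a formal positive charge, and N6 carries one hydrogen and a formal negative charge. In `C[C:5](C)=[CH:3]OC(F)(F)F`, C3 and C5 share a double bond; C3 bears a hydrogen and the trifluoromethoxy group, and C5 bears two methyl groups. C2 and N6 are the ends of a three-atom chain, and the double bond offers two carbons to receive them. Two pairings are open.

One is drawn as `[CH:2]#[N+:1][NH-:6].C[C:5](C)=[CH:3]OC(F)(F)F>>C[C:5]1(C)[NH:6][N:1]=[CH:2][C@H:3]1OC(F)(F)F`. Here C2-C3 forms and N6-C5 forms, and the ring that closes is `C[C:5]1(C)[NH:6][N:1]=[CH:2][C@H:3]1OC(F)(F)F`: the methyl-bearing carbon C5 is bonded to N6, and C3, with its trifluoromethoxy group, is bonded to C2. The other is drawn as `[CH:2]#[N+:1][NH-:6].C[C:5](C)=[CH:3]OC(F)(F)F>>C[C:5]1(C)[CH:2]=[N:1][NH:6][C@@H:3]1OC(F)(F)F`. Here C2-C5 forms and N6-C3 forms, and the ring that closes is `C[C:5]1(C)[CH:2]=[N:1][NH:6][C@@H:3]1OC(F)(F)F`: the methyl-bearing carbon C5 is bonded to C2, and C3 is bonded to N6. Both products are five-membered rings with a double bond between C2 and N1 and a hydrogen on N6. On each path C3-C5 drops to a single bond. The paths go by the position of the methyl-bearing carbon: at nitrogen in the one, at carbon in the other.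

Several questions stay open. How far have the new bonds come at each transition state? How high is each barrier, and what separates the two? Do the reaction energies of the two products differ, and how do the barriers stand at the level used for the structures?

For the progress of the bonds, bond orders are Wiberg bond orders in the IAO basis, at B3LYP-D3(BJ)/def2-SVP. Start with the pairing of C2 with C3 and N6 with C5. The optimised saddle point has lengths of 2.25 Å for C2-C3 and 2.42 Å for N6-C5 at the transition state of the methyl-bearing carbon at nitrogen path. In bond order, C2-C3 stands at 28% of its change in bond order, and N6-C5 stands at 22% of its change in bond order. Now the pairing of C2 with C5 and N6 with C3. Its saddle point has lengths of 2.28 Å for C2-C5 and 2.37 Å for N6-C3 at the transition state of the methyl-bearing carbon at carbon path. In bond order, C2-C5 stands at 28% of its change in bond order, and N6-C3 stands at 23% of its change in bond order.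

Next come the heights of the two saddle points. Here, unless something else is named, barriers are counted from the separated molecules and given in electronic energy, in the gas phase, at ωB97M-V/def2-TZVP//B3LYP-D3(BJ)/def2-SVP. In the calculation, the barrier in electronic energy above the separated molecules at ωB97M-V/def2-TZVP//B3LYP-D3(BJ)/def2-SVP in the gas phase on the methyl-bearing carbon at nitrogen path, 11.2 kcal/mol, and that on the methyl-bearing carbon at carbon path, 12.0 kcal/mol, are about the same. Set as a gap, the barrier in electronic energy above the separated molecules at ωB97M-V/def2-TZVP//B3LYP-D3(BJ)/def2-SVP in the gas phase of the methyl-bearing carbon at carbon path and that of the methyl-bearing carbon at nitrogen path lie 0.8 kcal/mol apart, which counts as about the same. On the question of a verdict, the methyl-bearing carbon at nitrogen path and the methyl-bearing carbon at carbon path lie too close to name a winner.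

Where do the two saddle points stand between reactants and products? The transition state is early in both paths. What of the products themselves? The reaction energy in electronic energy between the separate, relaxed molecules of the two sides at ωB97M-V/def2-TZVP//B3LYP-D3(BJ)/def2-SVP in the gas phase on the methyl-bearing carbon at nitrogen path, -67.1 kcal/mol, is higher than that on the methyl-bearing carbon at carbon path, -70.9 kcal/mol. And at the level used for the structures themselves? The barrier in electronic energy above the separated molecules at B3LYP-D3(BJ)/def2-SVP in the gas phase on the methyl-bearing carbon at nitrogen path, 7.9 kcal/mol, and that on the methyl-bearing carbon at carbon path, 8.6 kcal/mol, are about the same.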